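I start with the drawing, and I write it down: `C[C@H:3]1[CH2:2][C:9](C2CC2)=[N:4]1>>C/[CH:3]=[N:4]/[C:9](C1CC1)=[CH2:2]`. A methyl group sits on C3. A cyclopropyl group sits on C9. C2 is a methylene, bonded to both C3 and C9, and it carries no substituent. N4 completes the ring, bonded to C3 and double-bonded to C9. That makes a four-membered ring with one nitrogen in it. On the right that ring is gone, and an open chain stands in its place. The cyclopropyl ring stays as it is.

So what has to change? C2-C3 breaks. C2-C9 rises to a double bond. N4-C3 rises to a double bond. C9-N4 drops to a single bond. C3 keeps its methyl group. C9 keeps its cyclopropyl group.

As drawn, from left to right, this step is a four-electron ring opening of a 1-azetine.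

Now the geometries. I take the saddle point and the minima on both sides as optimised at B3LYP-D3(BJ)/def2-SVP. Those structures stay fixed from here on. I then take PBE0-D3(BJ)/def2-TZVP and ωB97M-V/def2-TZVP, in that order, as single points on them. What does each change of level do to the barrier? How high is the barrier at each level? Where do the two sides of the step stand against each other?

I fix the convention now: energies are given in electronic energy at B3LYP-D3(BJ)/def2-SVP in the gas phase, unless something else is named, and a barrier is counted from the reactant at its lowest located minimum.

I go to the first of the single-point levels. In electronic energy in the gas phase, the change from B3LYP-D3(BJ)/def2-SVP to PBE0-D3(BJ)/def2-TZVP//B3LYP-D3(BJ)/def2-SVP raises the barrier, counted from the reactant at its lowest located minimum, by 1.7 kcal/mol. I go on to the second. In electronic energy in the gas phase, the change from B3LYP-D3(BJ)/def2-SVP to ωB97M-V/def2-TZVP//B3LYP-D3(BJ)/def2-SVP raises the barrier, counted from the reactant at its lowest located minimum, by 2.8 kcal/mol.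

Now the barriers themselves, in the same order. On the geometries optimised at B3LYP-D3(BJ)/def2-SVP, the saddle point's and those of the minima on both sides, the barrier in electronic energy above the reactant at its lowest located minimum in the gas phase comes to 31.9 kcal/mol at B3LYP-D3(BJ)/def2-SVP, 33.6 kcal/mol at PBE0-D3(BJ)/def2-TZVP and 34.7 kcal/mol at ωB97M-V/def2-TZVP.

Now the reaction energies, and I keep the order of levels. I start by writing down a reaction energy in electronic energy between the separate, relaxed molecules of the two sides at B3LYP-D3(BJ)/def2-SVP in the gas phase that comes to -6.1 kcal/mol. Next I note a reaction energy in electronic energy between the separate, relaxed molecules of the two sides at PBE0-D3(BJ)/def2-TZVP//B3LYP-D3(BJ)/def2-SVP in the gas phase that comes to -1.4 kcal/mol. Then I note a reaction energy in electronic energy between the separate, relaxed molecules of the two sides at ωB97M-V/def2-TZVP//B3LYP-D3(BJ)/def2-SVP in the gas phase that comes to -2.0 kcal/mol.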